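In the step `Br[C:5]1=[CH:2][CH:8]=[CH:7][C@H:4]1[SiH3:6]>>Br[C@@:5]1([SiH3:6])[CH:4]=[CH:7][CH:8]=[CH:2]1`, the bond Si6-C5 has to form and the bond Si6-C4 has to break, so the silyl group leaves C4 and ends on C5, the ring carbon that bears the bromine. The ring's bonds change in the same step: C4-C7 rises to a double bond, C2-C8 rises to a double bond, C5-C2 drops to a single bond and C8-C7 drops to a single bond. In the product C5 carries both the silyl group and the bromine, and C4 carries one hydrogen and no silicon.

The step drawn here, read from left to right, is a [1,5]-sigmatropic shift of a silyl group around a cyclopentadiene ring.

Three questions are open. How high does the saddle point of this step stand above the reactant? What becomes of that number when the kind of energy changes? And what becomes of it when the level changes while the geometries stay as they are?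

The level is ωB97M-V/def2-TZVP//B3LYP-D3(BJ)/def2-SVP in the gas phase and the energies are given in electronic energy, unless something else is named; a barrier is counted from the reactant at its lowest located minimum. For this step the calculation gives a 15.8 kcal/mol barrier in electronic energy above the reactant at its lowest located minimum at ωB97M-V/def2-TZVP//B3LYP-D3(BJ)/def2-SVP in the gas phase.

That figure is the bottom rung of a ladder of kinds of energy, and the same saddle point can be restated on each rung. The next rung is a 15.5 kcal/mol barrier in electronic energy with zero-point energy above the reactant at its lowest located minimum at ωB97M-V/def2-TZVP//B3LYP-D3(BJ)/def2-SVP in the gas phase. The enthalpy of activation is the enthalpy difference between the saddle point and the reactant, with the zero-point and thermal terms of both structures included. Here the climb comes out as a 15.0 kcal/mol barrier in enthalpy above the reactant at its lowest located minimum at ωB97M-V/def2-TZVP//B3LYP-D3(BJ)/def2-SVP in the gas phase. The rung above that is a 16.2 kcal/mol barrier in free energy (harmonic, 1 atm) above the reactant at its lowest located minimum at ωB97M-V/def2-TZVP//B3LYP-D3(BJ)/def2-SVP in the gas phase. With the standard state changed, the step shows a 16.2 kcal/mol barrier in free energy (harmonic, 1 M) above the reactant at its lowest located minimum at ωB97M-V/def2-TZVP//B3LYP-D3(BJ)/def2-SVP in the gas phase. The treatment of the low modes is the next thing to vary, and it brings a 16.0 kcal/mol barrier in free energy (low modes after Grimme, 1 atm) above the reactant at its lowest located minimum at ωB97M-V/def2-TZVP//B3LYP-D3(BJ)/def2-SVP in the gas phase. Changing the standard state there as well brings a 16.0 kcal/mol barrier in free energy (low modes after Grimme, 1 M) above the reactant at its lowest located minimum at ωB97M-V/def2-TZVP//B3LYP-D3(BJ)/def2-SVP in the gas phase.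

Now the second variable, with the kind of energy held at the bare electronic one. Keeping the structures of the saddle point and of the minima on both sides as B3LYP-D3(BJ)/def2-SVP gave them, the barrier in electronic energy above the reactant at its lowest located minimum in the gas phase is 17.6 kcal/mol at B3LYP-D3(BJ)/def2-SVP, 15.7 kcal/mol at M06-2X/6-31G(d), 15.1 kcal/mol at M06-2X/def2-TZVP, 14.6 kcal/mol at PBE0-D3(BJ)/def2-TZVP and 15.8 kcal/mol at ωB97M-V/def2-TZVP. Each of the other levels can also be set against the level that produced the geometries. Taking them in turn, in electronic energy in the gas phase, the change from B3LYP-D3(BJ)/def2-SVP to M06-2X/6-31G(d)//B3LYP-D3(BJ)/def2-SVP lowers the barrier, counted from the reactant at its lowest located minimum, by 1.9 kcal/mol. Next, in electronic energy in the gas phase, the change from B3LYP-D3(BJ)/def2-SVP to M06-2X/def2-TZVP//B3LYP-D3(BJ)/def2-SVP lowers the barrier, counted from the reactant at its lowest located minimum, by 2.5 kcal/mol. Then, in electronic energy in the gas phase, the change from B3LYP-D3(BJ)/def2-SVP to PBE0-D3(BJ)/def2-TZVP//B3LYP-D3(BJ)/def2-SVP lowers the barrier, counted from the reactant at its lowest located minimum, by 2.9 kcal/mol.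

One question remains: where does the step lead, once the silyl group stands on C5? The path ends with a 2.7 kcal/mol reaction energy in electronic energy between the minima at the two ends of the path at B3LYP-D3(BJ)/def2-SVP in the gas phase. The step has a 2.5 kcal/mol reaction energy in electronic energy between the minima at the two ends of the path at ωB97M-V/def2-TZVP//B3LYP-D3(BJ)/def2-SVP in the gas phase.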